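Question: which bonds change in each of the two reactions drawn below, in what are the two alike, and what does the calculation find for each?

The starting structures are `C/[C:5](=[N:13]/[CH:7](C)O)[OH:1]` in the first reaction and `O=[C:11]1[NH:9][CH2:8][C@@H:10]1O` in the second reaction.

The molecule of the first reaction is an open chain whose backbone runs carbon, nitrogen, carbon, with groups on both carbons. C5 bears a methyl group and the hydroxyl group made of O1 and H1, and it is drawn with a double bond to N13. N13 is joined by a single bond to C7. C7 bears a methyl group, a hydroxyl group of its own and the hydrogen H7. The two methyl groups and the hydroxyl group on C7 carry no labels, and they stand unchanged on both sides of the arrow. The whole change is `C/[C:5](=[N:13]/[CH:7](C)O)[OH:1]>>C[C:5](/[N:13]=[C:7](/C)O)=[O:1].[H][H]`. Two bonds break: O1-H1 breaks at the hydroxyl group on C5, and C7-H7 breaks at the other carbon. One bond forms: H1-H7 forms between the two freed hydrogens, which leave as dihydrogen, `[H][H]`. In the chain the double bonds move along by one place. C5-O1 rises to a double bond, and the hydroxyl group on C5 becomes a carbonyl group. C5-N13 drops to a single bond. C7-N13 rises to a double bond. The heavy product is `C[C:5](/[N:13]=[C:7](/C)O)=[O:1]`: an acetyl group on one side of N13, and on the other side C7 with its methyl group, its hydroxyl group and a double bond to the nitrogen. At the saddle point the reacting atoms H1, O1, C5, N13, C7 and H7 form a ring of six atoms. New at the end are a carbonyl group and a molecule of dihydrogen; gone are one hydroxyl group and the hydrogen on C7.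

The molecule of the second reaction is a cyclic amide with a ring of four members. Round the ring stand C11, the carbonyl carbon; N9, which bears one hydrogen; C8, a methylene group; and C10, which bears a hydroxyl group and one hydrogen and is drawn as a stereocentre. The arrow runs `O=[C:11]1[NH:9][CH2:8][C@@H:10]1O>>O=[C:11]=[NH:9].O[CH:10]=[CH2:8]`. Two opposite ring bonds break: C10-C11 breaks and C8-N9 breaks. The two ring bonds that remain each take up a second line in the drawing: C10-C8 rises to a double bond, and N9-C11 rises to a double bond. One fragment is `O=[C:11]=[NH:9]`, isocyanic acid, in which C11 holds a double bond to oxygen and another to N9. The other fragment is `O[CH:10]=[CH2:8]`, ethenol, with the hydroxyl group still on C10 and the methylene group C8 at the other end of the double bond. Every hydrogen stays on the atom that bore it at the start. At the saddle point the reacting atoms C11, N9, C8 and C10 form a ring of four atoms. New at the end are two double bonds and a second molecule; gone are the ring and the stereocentre.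

Side by side, the drawings show likenesses. Each starting molecule holds one nitrogen and two oxygens, each has a hydroxyl group on a carbon that also bears a hydrogen, and each has a carbon bonded both to nitrogen and to oxygen. Each reaction ends with two molecules, and in each the changing bonds run round a closed loop of atoms. The drawings also show differences. One starting molecule is a chain and the other a ring. The chain keeps all its heavy atoms in one product and gives off two hydrogens, while the cyclic amide is split into two fragments that each hold heavy atoms. The number of carbons differs, and the chain has methyl groups where the cyclic amide has none.

On the point of the hydrogens, in the first reaction a hydrogen is among the atoms whose bonds form or break, in the second reaction none is; both start from one molecule and end as more than one.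

The level is ωB97M-V/def2-TZVP on geometries from B3LYP-D3(BJ)/def2-SVP in the gas phase throughout; each barrier is counted from the minimum at the reactant end of the path. Zero-point and thermal terms come from a frequency calculation at B3LYP-D3(BJ)/def2-SVP, at 298.15 K. The barrier of the first reaction, kind by kind, in kcal/mol: 50.4 (electronic energy), 45.5 (with zero-point energy), 45.2 (enthalpy), 45.8 (free energy, harmonic, 1 atm), 45.7 (free energy, low modes after Grimme, 1 M). The second reaction's barrier in kcal/mol: electronic energy 52.4; with zero-point energy 49.8; enthalpy 49.8; free energy (harmonic, 1 atm) 49.7; free energy (low modes after Grimme, 1 M) 49.9. Moving the standard state from 1 atm to 1 M leaves both free-energy barriers as they are: in each reaction one species goes in and one saddle point comes out. What is left of the last step once the standard state is set aside, about -0.1 in the first reaction and about +0.1 kcal/mol in the second, is the low modes' treatment after Grimme.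

For the chain that gives off dihydrogen and the ring that splits in two, the calculation finds that the second reaction's barrier is the higher in both: by 2.0 kcal/mol in electronic energy and by 4.2 kcal/mol in free energy (low modes after Grimme, 1 M), a gap wider by 2.2 kcal/mol. Set beside computed reactions of like shape, the first reaction's zero-point step, -4.9 kcal/mol, lies between the first and the last tenth of the 1,084 reactions from one molecule with a hydrogen among the atoms whose bonds form or break, whose changing bonds close a ring of six: median -3.9, first and last tenth -5.4 and -2.1 kcal/mol. The cyclic amide has relatives of its own: the second reaction's zero-point step, -2.6 kcal/mol, lies between the first and the last tenth of the 2,894 reactions from one molecule with no hydrogen among the atoms whose bonds form or break, whose changing bonds close a ring of four: median -1.9, first and last tenth -3.3 and -0.8 kcal/mol. In the computed pair, zero-point energy shifts the first reaction's barrier by -4.9 and the second reaction's by -2.6 kcal/mol; 2.3 kcal/mol lies between the two steps, and the lower one is the first reaction's. Counted off the drawings, the open chain has nine bonds to hydrogen atoms and the cyclic amide five; the first reaction has nine modes above 2,500 cm-1 in the reactant and seven at the saddle point; the second has five and five; in both the first count equals the number of bonds to hydrogen atoms. After sorting into two groups, the modes above 2,500 cm-1 move the first reaction's barrier by -9.3 and the second's by +0.1 kcal/mol: the first reaction's part is the lower by 9.4 kcal/mol; all other modes together move the first's by +4.4 and the second's by -2.7 kcal/mol. Beyond the two drawings, as in 78 of 100 pairs of this kind, the reaction with a hydrogen among the atoms whose bonds form or break has the lower zero-point step. The modes above 2,500 cm-1 are the stretches of the bonds to hydrogen; in the first reaction the two bonds to hydrogen that break have no such stretch at the saddle point, and these stretches' zero-point energy comes off the barrier.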